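Let us put the step on the board: `C/[N+:8]([CH2-:6])=[CH:1]/[C:9](C)=O.C/[CH:5]=[CH:4]/C(F)(F)F>>C[N:8]1[CH2:6][C@@H:4](C(F)(F)F)[C@H:5](C)[C@H:1]1[C:9](C)=O`. The dipole `[CH2-:6]/[N+:8](C)=[CH:1]\[C:9](C)=O` carries an acetyl group on C1, a methyl group on N8 and only hydrogens on C6. The alkene `C/[CH:5]=[CH:4]/C(F)(F)F` has a methyl group on C5 and a trifluoromethyl group on C4. In the other member, `C/[CH:5]=[CH:4]/OC`, a methoxy group stands on C4 and the methyl group stays on C5. Two bonds form, C1-C5 and C6-C4. The one group we change sits directly on C4, an atom that gains a bond.

What should this change do? The forecaster reasoned that the dipole would give electrons to the alkene. It expected the trifluoromethyl group to lower the alkene's empty orbital and to make C4 the electrophilic site for attack by C6, but it probably mistook the electrophilic site, which in such an alkene is normally the far carbon, C5. It thought that the methoxy group would leave the dipole a mismatched partner. The forecaster concluded that the trifluoromethyl alkene would have the lower barrier by a clear gap.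

Energies are given in electronic energy at ωB97M-V/def2-TZVP//B3LYP-D3(BJ)/def2-SVP in the gas phase and a barrier is counted from the separated molecules, unless something else is named. The members are compared by their endo transition states, and the exo ones are left out. Endo and exo go by the alkene's methyl group here, and not by its trifluoromethyl or ether group. The blind forecast that the trifluoromethyl member would have the lower barrier holds: the barrier in electronic energy above the separated molecules at ωB97M-V/def2-TZVP//B3LYP-D3(BJ)/def2-SVP in the gas phase for the trifluoromethyl member, 5.1 kcal/mol, is lower than that for the methoxy member, 11.5 kcal/mol. As for the size, the blind forecast of 4.0 kcal/mol for the gap by which the trifluoromethyl member would lie below the other, both barriers taken in electronic energy above the separated molecules at ωB97M-V/def2-TZVP//B3LYP-D3(BJ)/def2-SVP in the gas phase, came out 2.4 kcal/mol too small. Going from the methoxy group to the trifluoromethyl group on C4, the barrier in electronic energy above the separated molecules at ωB97M-V/def2-TZVP//B3LYP-D3(BJ)/def2-SVP in the gas phase of the trifluoromethyl member lies 6.4 kcal/mol below that of the methoxy member.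

Now we look at each transition state, one new bond at a time. We begin at the atom we changed, C4, and its bond to C6. In the optimised structures, C6-C4 at the transition state of the methoxy member, 2.10 Å, is shorter than that bond at the transition state of the trifluoromethyl member, 2.32 Å. The bond orders are of Wiberg's kind, in the IAO basis, at B3LYP-D3(BJ)/def2-SVP. On that scale, the share of its change in bond order that C6-C4 has made at the transition state of the trifluoromethyl member, 31%, is smaller than that at the transition state of the methoxy member, 45%.

The next bond to ask about is C1-C5, which ends on C5, the neighbour of C4. The two members are about the same in the C1-C5 distance and the share of its change in bond order that C1-C5 has made, all at the transition state.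

Now each member on its own. For the methoxy member, C6-C4 at the transition state of the methoxy member, 2.10 Å, is shorter than C1-C5, 2.47 Å, and C6-C4 is further along than C1-C5 at the transition state of the methoxy member. For the trifluoromethyl member, C6-C4 at the transition state of the trifluoromethyl member, 2.32 Å, is shorter than C1-C5, 2.46 Å. On the position along the path, the transition state is early in both members.

Where does the step end? The reaction energy in electronic energy between the separate, relaxed molecules of the two sides at ωB97M-V/def2-TZVP//B3LYP-D3(BJ)/def2-SVP in the gas phase for the methoxy member, -54.6 kcal/mol, is higher than that for the trifluoromethyl member, -59.6 kcal/mol. We also write the other pair of barriers on the board: the barrier in electronic energy above the separated molecules at B3LYP-D3(BJ)/def2-SVP in the gas phase for the methoxy member, 6.4 kcal/mol, is higher than that for the trifluoromethyl member, 0.6 kcal/mol.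

And the C6-C4 distance at the transition state, does it go along with the barrier here?

In this pair the lower barrier in electronic energy above the separated molecules at ωB97M-V/def2-TZVP//B3LYP-D3(BJ)/def2-SVP in the gas phase goes with the longer C6-C4 distance at the transition state.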